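`[CH:1]#[N+:3][O-:6].COC[C:4](C(F)F)=[O:7]>>COC[C@@:4]1(C(F)F)[O:6][N:3]=[CH:1][O:7]1`

`C=C[C:1]#[N+:3][O-:6].COC[C:4](C(F)F)=[O:7]>>C=C[C:1]1=[N:3][O:6][C@@:4](COC)(C(F)F)[O:7]1`

Read from left to right, both reactions drawn here are of one class: each is a 1,3-dipolar cycloaddition of a nitrile oxide to a carbonyl group.

The single change between the two structures stands on C1, the carbon atom of the nitrile oxide: the hydrogen member carries a hydrogen atom there, and the vinyl member carries a vinyl group. This group is bonded directly to C1, an atom that gains a bond in the reaction. Everything else in the two nitrile oxides is drawn alike: C1 is triply bonded to N3, which bears a positive formal charge and is joined to O6, which bears a negative one. The partner is the same ketone in both members. Its carbonyl carbon C4 is doubly bonded to O7 and bears a difluoromethyl group and a methoxymethyl group. In both reactions two bonds form, C1-O7 and O6-C4, and no drawn bond breaks. C1-N3 drops to a double bond, and O7-C4 drops to a single bond. Each product is a five-membered ring of C1, N3, O6, C4 and O7. C4 is now a stereocentre that keeps both of its side groups, and C1 keeps its hydrogen atom in the hydrogen member and its vinyl group, with the carbon-carbon double bond as drawn in the nitrile oxide, in the vinyl member.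

Which barrier is the lower is said only for gaps over 1.0 kcal/mol; both kinds of energy rest on the geometries computed at B3LYP-D3(BJ)/def2-SVP, and the harmonic frequencies are computed there too; for either member a barrier is the height above the separated molecules; every barrier below is computed at B3LYP-D3(BJ)/def2-SVP in the gas phase; a zero-point-corrected energy holds the electronic energy and the zero-point energy of the harmonic vibrations.

In electronic energy the calculation gives 10.3 kcal/mol for the hydrogen member and 4.9 kcal/mol for the vinyl member; the vinyl member's is the lower by 5.4 kcal/mol.

In the zero-point-corrected energy, the hydrogen member has a barrier of 12.0 kcal/mol and the vinyl member one of 5.9 kcal/mol: the vinyl member has the lower one, by 6.1 kcal/mol.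

The barriers move by +1.7 kcal/mol for the hydrogen member and by +1.0 kcal/mol for the vinyl member between electronic energy and the zero-point-corrected energy: the gap (the vinyl member's barrier less the hydrogen member's) goes from -5.4 kcal/mol to -6.1 kcal/mol and so moves by 0.7 kcal/mol.

With 38 pairs of 39 reactions of this class counted, a single barrier moves by a median of 1.3 kcal/mol, the gap of a pair by a median of 0.6 kcal/mol, signs left aside; eight of ten gaps keep within 0.8 kcal/mol; counted over the 33 pairs whose gap is called in electronic energy: the same order in the zero-point-corrected energy in 33, the other order in none, too close to call in none; this pair is one of those counted.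

Should a further pair of this class come up, the gap in the zero-point-corrected energy is estimated as the gap in electronic energy, plus or minus 0.8 kcal/mol in eight cases of ten; against a gap's 0.6 kcal/mol, a barrier's own median move is 1.3 kcal/mol: twice as much or more; these numbers are on the change of the kind of energy alone, not on how true the harmonic treatment is.

The gap of this pair moves by 0.7 kcal/mol, which lies within the 0.8 kcal/mol of eight in ten; and the order stands: the lower barrier is the vinyl member's in electronic energy and in the zero-point-corrected energy.

How often such an estimate holds was counted on some computed cases of the class; for further cases it may hold less often.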